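Which bonds have to be made and broken, and between which named atoms, in the step `C[C:8](C)=[CH:3]C(F)(F)F.C1CC1[C:2](=[O:6])[O:9][OH:5]>>C[C:8]1(C)[C@@H:3](C(F)(F)F)[O:5]1.C1CC1[C:2]([OH:6])=[O:9]`? The step drawn here, read from left to right, is an epoxidation of an alkene by a peracid (the Prilezhaev reaction). Three bonds have to be made, C8-O5, C3-O5 and H5-O6, and two have to be broken, O5-H5 and O5-O9. The alkene is `C[C:8](C)=[CH:3]C(F)(F)F`: C8 and C3 are joined by the double bond, C8 carries two methyl groups, and C3 carries one hydrogen and the trifluoromethyl group. The peracid is `C1CC1[C:2](=[O:6])[O:9][OH:5]`: a cyclopropane ring bears C2, C2 is double-bonded to O6 and single-bonded to O9, and the peroxide chain runs on from O9 to O5 and ends in H5. The peracid holds three oxygen atoms, O6, O9 and O5, and O5, the one bearing H5, is the atom that ends in the new ring. The product side also holds two molecules. The epoxide `C[C:8]1(C)[C@@H:3](C(F)(F)F)[O:5]1` has a three-membered ring of C8, C3 and O5, in which C8-O5 and C3-O5 are new bonds and C8-C3 drops to a single bond. C3 is drawn as a stereocentre with a defined configuration. The other product is the carboxylic acid `C1CC1[C:2]([OH:6])=[O:9]`: O9-C2 rises to a double bond, C2-O6 drops to a single bond, and O6 now bears the former H5. O5 passes from O9 to the two alkene carbons, and H5 passes from O5 to O6. Reaction energies are differences between the separate, relaxed molecules of the two sides; the two levels differ in how the energy is computed, not in the structures: the geometries are those of B3LYP-D3(BJ)/def2-SVP; the comparison is of electronic energies in the gas phase. For this step the calculation gives a reaction energy of -48.7 kcal/mol at B3LYP-D3(BJ)/def2-SVP and of -45.1 kcal/mol at B3LYP-D3(BJ)/def2-TZVP: the reaction energy shifts by +3.6 kcal/mol. Over 503 counted steps of this class, the same change of level shifts the reaction energy by +2.8 kcal/mol in the median, by +2.3 kcal/mol to +3.4 kcal/mol in eight of ten; this step, one of those counted, lies over that span. On a further step of the class, the estimate of the reaction energy at B3LYP-D3(BJ)/def2-TZVP is the value at B3LYP-D3(BJ)/def2-SVP plus 2.8 kcal/mol, allowing 0.6 kcal/mol, as far as that span reaches from the median; it is the shift's spread that the margin measures: how near either level comes to the true value is another matter. Worked on this step, -48.7 kcal/mol plus 2.8 kcal/mol makes -45.9 kcal/mol, against -45.1 kcal/mol at B3LYP-D3(BJ)/def2-TZVP; the difference, 0.8 kcal/mol, is outside the margin.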